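Student: What actually happens, bond by bond, when this molecule gives off its nitrogen?

Tutor: Let us take it slowly, and start at the reactant end of the path, with `C[C@@H:1](c1ccoc1)[C:9](=O)[CH:7]=[N+:4]=[N-:6]`. Read the labels one at a time. C9 is the carbonyl carbon. On one side it is bonded to C1, which carries a methyl group, a hydrogen and the furan ring. On the other side it is bonded to C7, which carries one hydrogen and the two nitrogens, N4 and N6, drawn with N4 positive and N6 negative.

Now look at the product end, where two molecules stand: `C[C@H:1]([CH:7]=[C:9]=O)c1ccoc1` and `[N:4]#[N:6]`. Put the two ends side by side and the drawings tell you what must change. C1 keeps its methyl group, its hydrogen and the furan ring, so the one thing that changes at C1 is its carbon neighbour: C9 gives way to C7. That means C1-C7 forms and C1-C9 breaks. C7 keeps its hydrogen and loses the nitrogens, so C7-N4 breaks as well. C9 keeps its oxygen, and C9-C7 rises to a double bond. N4-N6 ends up as the triple bond of the nitrogen molecule. So one bond forms and two break.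

The drawings stop there, and several questions stay open. How high is the climb? Where does the transition state lie? Does the path run in one stage or in several? And do the bonds change together or one after the other?

We need two conventions for the answers. Barriers are counted from the minimum at the reactant end of the path; unless something else is named they are given in electronic energy, in the gas phase, at B3LYP-D3(BJ)/def2-SVP. By bond order is meant the Wiberg bond order in the IAO basis.

Take the transition state. The transition state comes at 33% of the stretch of the path in which the bonds change, and judged by how far the bond changes have come, the transition state is early. Now look at the three bonds that form or break at that spot: 33% into the stretch of the path in which the bonds change, the electronic energy at B3LYP-D3(BJ)/def2-SVP in the gas phase stands at 42.0 kcal/mol above the minimum at the reactant end of the path; C1-C7 is 2.25 Å long (bond order 0.16), C1-C9 is 1.62 Å long (0.75), C7-N4 is 2.09 Å long (0.27).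

How high is the climb, then? The calculation gives a barrier of 42.0 kcal/mol in electronic energy above the minimum at the reactant end of the path at B3LYP-D3(BJ)/def2-SVP in the gas phase. Beside it stands a barrier of 34.1 kcal/mol in electronic energy above the minimum at the reactant end of the path at ωB97M-V/def2-TZVP//B3LYP-D3(BJ)/def2-SVP in the gas phase.

Does the path pause anywhere on its way? The path has a single stage.

That leaves the order of the bonds, so compare C7-N4 with the two bonds at C1. C7-N4 is further along than C1-C7 at the transition state, and C7-N4 is further along than C1-C9 at the transition state. C7-N4 is half changed at 17% of the stretch of the path in which the bonds change, C1-C7 is half changed at 62% of that stretch, and C1-C9 is half changed at 55% of that stretch. As for the sequence, along the path C7-N4 changes before C1-C7, and along the path C1-C9 lags behind C7-N4.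

Finally, go on to the product end of the stretch, and look at the same three pairs of atoms once more: 98% into the stretch of the path in which the bonds change, the electronic energy at B3LYP-D3(BJ)/def2-SVP in the gas phase stands at 3.1 kcal/mol below the minimum at the reactant end of the path; C1-C7 is 1.57 Å long (bond order 0.88), C1-C9 is 2.19 Å long (0.08), C7-N4 is 2.99 Å long (0.00).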